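In the reactant `C=[C:2]([CH:7]=O)/[CH:1]=[C:5](/N)[CH3:8]` a chain of four carbons carries all the groups that matter. C2 bears the aldehyde carbon C7 and a terminal methylene group. C2 is joined to C1, and C1 is joined by a drawn double bond to C5. C5 bears an amino group and the methyl carbon C8, one of whose hydrogens is H8. The products are `C=[C:2]=[CH:1][C:5](N)=[CH2:8]` and formaldehyde, `O=[CH2:7]`. Three bonds change as drawn: C7-H8 forms, C8-H8 breaks and C2-C7 breaks. Along the chain, C8-C5 rises to a double bond, C5-C1 drops to a single bond and C2-C1 rises to a double bond. The reacting atoms C7, C2, C1, C5, C8 and H8 close a ring of six in the transition state.

From the structures alone the forecaster reasoned that the products, an allene and formaldehyde, would cost energy to make. It reasoned that the transition state should therefore lie late on the path. The forecaster thought that moving a hydrogen would be cheap and that the aldehyde carbon would accept it readily. It expected the cleavage of the carbon-carbon bond to be the costly part and to be completed only as the fragments separate, so that C7-H8 should change before C2-C7. The forecaster pictured both events as coupled through one saddle point, so it expected a path in a single stage with no hidden intermediate. The forecaster judged that the barrier should be that of a fragmentation of this type lacking a pull from its products.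

The path can now be followed from the reactant end. Two conventions come before the numbers: unless something else is named, an energy here is an electronic energy at B3LYP-D3(BJ)/def2-SVP in the gas phase, and a barrier is counted from the minimum at the reactant end of the path; and the bond orders are of Wiberg's kind, in the IAO basis. The place to look at the start of the stretch is the gap between C7 and H8 across the ring, beside the two bonds that are to break: 1% into the stretch of the path in which the bonds change, the electronic energy at B3LYP-D3(BJ)/def2-SVP in the gas phase stands at 16.4 kcal/mol above the minimum at the reactant end of the path; C7-H8 is 1.99 Å long (bond order 0.03), C8-H8 is 1.09 Å long (0.91), C2-C7 is 1.62 Å long (0.93).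

What to look at next is the hydrogen between its two carbons, and the link from C2 to the aldehyde carbon, in the middle of the stretch: 50% into that stretch the energy stands at 68.3 kcal/mol; C7-H8 is 1.26 Å long (bond order 0.58), C8-H8 is 1.60 Å long (0.30), C2-C7 is 1.97 Å long (0.44). Where does the saddle point lie relative to this point? The calculation answers that the transition state comes at 52% of the stretch of the path in which the bonds change. On the position: the blind forecast that the transition state would be late holds: judged by how far the bond changes have come, the transition state is late.

Do the three bonds change one by one? For the hydrogen's new bond, C7-H8 is half changed at 46% of the stretch of the path in which the bonds change; for its old bond, C8-H8 is half changed at 44% of that stretch. For the carbon-carbon bond, C2-C7 is half changed at 46% of that stretch. On the sequence: the blind forecast that C7-H8 would change before C2-C7 along the path stays open: the calculation does not settle it. On the shape of the path: the forecast that the path would run in one stage holds: the path has a single stage.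

How high is the top? The calculation gives a barrier of 68.4 kcal/mol in electronic energy above the minimum at the reactant end of the path at B3LYP-D3(BJ)/def2-SVP in the gas phase. On the same geometries the second level gives a barrier of 73.9 kcal/mol in electronic energy above the minimum at the reactant end of the path at ωB97M-V/def2-TZVP//B3LYP-D3(BJ)/def2-SVP in the gas phase. On the height: the blind forecast of 47.0 kcal/mol for the barrier in electronic energy above the minimum at the reactant end of the path at B3LYP-D3(BJ)/def2-SVP in the gas phase was 21.4 kcal/mol too low.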